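What happens when a chain of three nitrogens meets propyne, and how high is the barrier of that step?

The ring of atoms in which the bonds change can be read off the reaction as drawn: `C/[N:9]=[N+:7](\C)[N-:3]c1ccccc1F.C[C:4]#[CH:2]>>C[N:9]1[N:7](C)[N:3](c2ccccc2F)[CH:2]=[C:4]1C`. At the transition state the reacting atoms form a ring of five: N9, N7 and N3 from the nitrogen chain, C2 and C4 from the alkyne. Let us walk round it slowly, one partner at a time.

Take the nitrogen chain, `C/[N:9]=[N+:7](\C)[N-:3]c1ccccc1F`. Its three nitrogens stand in a row, with N7 in the middle. N9 is one end of the row; it carries a methyl group and a double bond to N7. N7 carries a second methyl group and the formal positive charge. N3 is the other end; it carries the formal negative charge and a benzene ring with a fluorine on the carbon next to the point of attachment.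

Now the other partner, `[CH:2]#[C:4]C`. Its triple bond joins C2, which bears one hydrogen, to C4, which bears a methyl group. Three nitrogens and two carbons make five atoms, and that is the count of the ring at the transition state.

Next, connect the ends of the chain to the ends of the triple bond. N9-C4 forms and N3-C2 forms, both in the same step. N9, with its methyl group, goes to C4, with its methyl group; N3, with its fluorinated aryl ring, goes to C2, with its hydrogen. N9-N7 drops to a single bond, and C4-C2 drops to a double bond. N7-N3 is drawn as a single bond on both sides.

The product, `C[C:4]1=[CH:2][N:3](c2ccccc2F)[N:7](C)[N:9]1C`, is a five-membered ring as drawn. Its three nitrogens still stand in a row, each with one substituent, and the formal charges are gone. C2 and C4 complete the ring, joined by a double bond. The methyl groups on N7, N9 and C4 stand on three ring atoms in a row.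

Energies are electronic, at B3LYP-D3(BJ)/def2-SVP; the barrier is counted from the complex of the two partners; each number in a solvent rests on single points at the gas-phase geometries and is set against the gas phase; 0.5 kcal/mol or less counts as about the same. For this ring closure the calculation gives a barrier of 19.5 kcal/mol in the gas phase. For acetonitrile, the conductor-like model raises the barrier by 1.3 kcal/mol; SMD raises it by 1.5 kcal/mol. For toluene, the conductor-like model raises the barrier by 0.7 kcal/mol; SMD raises it by 0.6 kcal/mol. In the conductor-like model the barrier comes out 0.6 kcal/mol higher in acetonitrile than in toluene. By charge is meant the IAO charge. The labelled atoms are the three nitrogens N9, N7 and N3 of the chain and the two alkyne carbons C2 and C4; at them N9-C4 and N3-C2 form, N9-N7 drops to a single bond, and C4-C2 drops to a double bond. At the transition state the labelled atoms bear 0.27 e less charge, signs aside, than at the reactant end of the path. Of every 100 steps computed alike whose labelled atoms bear over 0.10 e less charge, signs aside, at the transition state, acetonitrile in the conductor-like model lowers the barrier in 31, leaves it about the same in 35 and raises it in 34: this step is one of the 34 with the higher barrier; in SMD acetonitrile raises this step's barrier.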